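`O=[C:9]1CN2C[CH:8]1[CH2:4]2`

The bonds that have to be made and broken sit among the named atoms C9, C8, C4 and H4 of `O=[C:9]1CN2C[CH:8]1[CH2:4]2>>O=[CH:9]CN1C[CH:8]=[CH:4]1`. A class here gathers steps in which the same bonds change; in this step a carbon-hydrogen bond forms, a carbon-carbon bond breaks, a carbon-hydrogen bond breaks and a carbon-carbon single bond becomes a double bond; its fellow members are steps that start from one molecule, from two public data sets, recomputed here. Membership goes by the changing bonds and by which of them share an atom, not by what else the molecule bears; the largest member has 10 non-hydrogen atoms. The starting material is a small bridged ketone with six ring atoms, and the nitrogen and C8 are its bridgeheads. Three bridges join those two atoms: an unlabelled methylene, the methylene C4, and a two-atom stretch made of a second unlabelled methylene and the carbonyl carbon C9. C4 carries two hydrogens, one of them H4, and is bonded to the nitrogen and to C8. C8 carries one hydrogen and is bonded to C4, to C9 and to the one-atom methylene bridge. C9 carries the carbonyl oxygen and no hydrogen. H4 changes partners: C4-H4 breaks and C9-H4 forms in the same step. C9-C8 breaks in that step as well, which cuts the two-atom bridge loose from C8, and C8-C4 rises to a double bond. At the saddle point the reacting atoms C9, C8, C4 and H4 form a ring of four atoms. The product is an aldehyde: C9 now bears the former H4 and the carbonyl oxygen, at the end of a side chain on the nitrogen. C4 and C8 each bear one hydrogen, and the new double bond between them lies in the ring with the nitrogen. The two barriers told here count from the minimum at the reactant end of the path; in this class one molecule passes through the saddle point; all at B3LYP-D3(BJ)/def2-SVP, geometries and harmonic frequencies too, as an ideal gas at 298.15 K and 1 atm. Three terms lead from the electronic barrier to the free energy of activation: zero-point energy, thermal enthalpy, and minus the temperature times the entropy, each as a change. For this step the calculation gives 85.4 kcal/mol in electronic energy and 80.7 kcal/mol in free energy: its correction is -4.7 kcal/mol. Taken alone the entropy term amounts to -0.4 kcal/mol; with one molecule, translation is kept and rotation nearly so, and what changes is vibration. -3.1 kcal/mol is the median correction over 270 of the class's steps, and -6.1 kcal/mol to -2.0 kcal/mol holds four in five of them; the step told here lies inside that range. For a further step of the class: its electronic barrier less 3.1 kcal/mol, margin 3.0 kcal/mol: enough in at least four of five counted steps. For this step the median correction gives 82.3 kcal/mol, the computed barrier 80.7 kcal/mol: a gap of 1.6 kcal/mol, inside the margin.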